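Which bonds have to be made and broken in `C[N+:6](C)([O-:5])[CH2:8]/[CH:2]=[CH:1]/c1cc(F)cc(F)c1>>C[N:6](C)[O:5][C@H:1](c1cc(F)cc(F)c1)[CH:2]=[CH2:8]`?

As drawn, from left to right, this step is a [2,3]-Meisenheimer rearrangement of an allylic amine oxide.

One bond forms, C1-O5, and one bond breaks, C8-N6. Take the reactant atom by atom. N6 carries two methyl groups, O5 and the methylene carbon C8, and it has a formal positive charge. O5 is bonded to N6 alone and has the formal negative charge. C8 is joined to C2, and C2 is double-bonded to C1, with C8 and the aryl ring trans across that double bond. C1 and C2 each bear one hydrogen. The ring on C1 is a phenyl ring with fluorine at both meta positions. The reacting atoms make a chain, O5, N6, C8, C2, C1, and the new bond joins its two ends. In the same step, C1-C2 drops to a single bond and C2-C8 rises to a double bond. In the product, N6 is bonded to the two methyl groups and to O5, and carries no formal charge. O5 is neutral as well, bonded to N6 and C1. C1 now carries O5, the aryl ring, C2 and one hydrogen, four different groups, and it is drawn as a stereocentre with one definite configuration. C2 and C8 make up a terminal vinyl group, with C8 as its methylene end.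

One level serves throughout, B3LYP-D3(BJ)/def2-SVP, and the energies are electronic; the zero of every barrier is the reactant at its lowest located minimum; the geometries are those optimised in the gas phase, and a solvent model enters by single-point energies on them. This step's barrier is 13.7 kcal/mol in a conductor-like polarizable continuum model of acetonitrile and 12.7 kcal/mol in the SMD (solvation model based on density) continuum model of acetonitrile, and the shift is -1.0 kcal/mol. In the class as counted, 43 steps, a median shift of -1.0 kcal/mol is found, and a span of -1.5 kcal/mol to -0.8 kcal/mol for eight of ten; this step, itself counted, lies within that span. As for a further step of this class, the barrier in the conductor-like model of acetonitrile less 1.0 kcal/mol serves as the estimate of the one in the SMD model of acetonitrile; the margin that goes with the estimate is 0.5 kcal/mol, the farthest that the span runs from its median; such a margin leaves each model's own error aside. For the step at hand, 13.7 kcal/mol less 1.0 kcal/mol gives 12.7 kcal/mol, the very value computed in the SMD model of acetonitrile, to the tenth; the barrier in the conductor-like model of acetonitrile, left as it is, lies 1.0 kcal/mol from the value computed in the SMD model of acetonitrile. On the same geometries the more reliable ωB97M-V/def2-TZVP puts this step's gas-phase barrier 11.0 kcal/mol higher than B3LYP-D3(BJ)/def2-SVP does.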